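The structure set for this question is `c1c(c(c(OC)[cH:6][c:11]1-[n:5]1[c:8](-[c:3]2[c:1]3c(cc[cH:10]2)cc[nH:4]3)[cH:9]ccc1=O)OC)OC`. Read it from the trimethoxyphenyl end. That benzene ring reaches, through C11, the ring nitrogen N5 of a pyridone, whose carbonyl carbon stands on the far side of N5 from C8. From N5 the walk passes to C8, and C8-C3 leads out of the pyridone into the benzene half of an indole, where the indole nitrogen bearing H4 is bonded to C1. The moving part is C8-C3, the single bond between the pyridone and the indole. The step is a rotation about the bond linking two aromatic rings, through the flat form. Of the four atoms beside the axis, C9 bears a hydrogen, N5 bears an aryl ring, C10 bears a hydrogen and C1 belongs to a fused ring. Going through the plane brings N5 past C10 and C9 past C1. The energies and geometries were computed with OrbMol v2, which is a neural network potential.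

The forecaster looked at the drawing and took the passage of the trimethoxyphenyl group by H10 as the main clash. That ring already stood roughly perpendicular to the pyridone, the forecaster reasoned, so its edge rather than its face met H10 (a mistake, since a perpendicular ring presents its face to H10), and the neighbouring carbonyl held it in place and kept it from bending away. The meeting of H9 and H4 was judged a second, milder clash, softened because the five-membered ring splayed H4 somewhat outward. The case looked to the forecaster like a biaryl with one real ortho substituent on each side of the passing plane, each meeting only a hydrogen, which pointed to a moderate barrier, relieved by in-plane bending at C8 and C3 and by some ring puckering. The start also seemed to gain a little from the indole lying face to face with the trimethoxyphenyl ring and from H4 leaning toward that ring's electrons, and both gains were lost on flattening, which nudged the barrier upward. For the minimum the forecaster settled on rings strongly twisted yet short of a right angle, as stacking and residual conjugation favoured less than full orthogonality.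

How far do the rings turn on the way through? The angle between the two ring planes goes from about 70° in the first minimum to 2° in the transition structure and to about 70° in the second minimum. For the twist at the start the guess came to 60°, about 10° too narrow. The potential aims to copy ωB97M-V in def2-TZVPD. The torsion angle N5-C8-C3-C1 measures 178° at the saddle. In the first minimum the angle C8-C3-C10 is 123°, at the saddle point 122°, in the second minimum 123°. Which contacts carry the passage? At the transition state, where N5 meets C10, C11···H10 is down to 2.16 Å. At the transition state, where C9 meets C1, H9···H4 is down to 1.68 Å. The group joined through C11-N5 turns as well. What does the step cost? Gas-phase electronic energy is meant, measured from the first minimum. The molecule crosses a saddle point 16.6 kcal/mol above the start. The barrier is that of a single starting conformer. How does the forecast stand against that figure? On the barrier the forecaster offered 14.0 kcal/mol, which is 2.6 kcal/mol too low. Where does the path end? The end minus the start comes to 0.0 kcal/mol, and the two count as level. Only this passage was computed, not the one that brings N5 past C1.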